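What do you see on the reacting atoms of `c1c[cH:4][n:8][n:1][cH:3]1.C[C:5]#[C:2]C=O>>C[c:5]1[cH:3]cc[cH:4][c:2]1C=O.[N:1]#[N:8]`? On the alkyne, C5 carries a methyl group and C2 an aldehyde group. On the ring, C3 and C4 each carry one hydrogen, C3 is bonded to N1, C4 is bonded to N8, and N1 and N8 are bonded to each other. The step drawn here, read from left to right, is a Diels-Alder reaction of a triazine or pyridazine with an alkyne in which dinitrogen leaves in the same kinetic step. From the saddle point the path followed at this level leads down to the aromatic ring and dinitrogen and passes the bicyclic adduct's geometry without stopping at a minimum.

Which molecules are these? On the left, `c1c[cH:4][n:8][n:1][cH:3]1` is pyridazine, a six-membered aromatic ring with two neighbouring nitrogens, and `C[C:5]#[C:2]C=O` is an aldehyde on a chain of four carbons, with its triple bond between the methyl group and the aldehyde group. On the right, `C[c:5]1[cH:3]cc[cH:4][c:2]1C=O` is a benzaldehyde with a methyl group on the neighbouring ring carbon, and `[N:1]#[N:8]` is dinitrogen. Which bonds are new? C3-C5 and C4-C2 form, and you can now read C3, C5, C2 and C4 in a row along the benzene ring. Which bonds are gone? C3-N1 and N8-C4 break, and N1 and N8 leave as dinitrogen, drawn with a triple bond between them. And C5-C2? You see a triple bond in the alkyne and a ring bond in the product as drawn.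

By reaction energy is meant the difference between the separate, relaxed molecules of the two sides; the geometries come from B3LYP-D3(BJ)/def2-SVP and stay the same at both levels; the energies are electronic, in the gas phase. This step's reaction energy reads -101.4 kcal/mol at M06-2X/def2-TZVP and -102.6 kcal/mol at ωB97M-V/def2-TZVP, a shift of -1.2 kcal/mol. Over 156 counted steps of this class, shifts run from -2.0 kcal/mol to -0.8 kcal/mol in eight cases of ten, with a median of -1.3 kcal/mol; this step is among those counted and lies inside that span. With a further step of this class in hand, the class's rule gives its reaction energy at ωB97M-V/def2-TZVP as the one at M06-2X/def2-TZVP less 1.3 kcal/mol; the margin is 0.7 kcal/mol, that span's farthest reach from its median; the margin tells how well the one level can stand in for the other in this class, not how accurate either is. This step by the rule: -101.4 kcal/mol less 1.3 kcal/mol comes to -102.7 kcal/mol; the calculation at ωB97M-V/def2-TZVP has -102.6 kcal/mol, 0.1 kcal/mol away, inside the margin.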